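Take the bonds that change, and read them off this step: `[Rh+2:5]<-1<-2<-3<-4([O:1]C(=[O:6])C)(<-[c-]5([c]1([c]4([c]3(C)[c]25C)C)C)C)<-[n:3]1c2n(nc(C3CC3)c2)c(C(F)(F)F)cc1-c1[cH:4]c(OC)c(OC)cc1>>[Rh+2:5]<-1<-2<-3<-45(<-[O:1]=C([OH:6])C)(<-[c]6(C)[c-]1([c]2([c]3(C)[c]46C)C)C)<-[n:3]1c2n(c(C(F)(F)F)cc1-c1[c:4]5c(c(cc1)OC)OC)nc(c2)C1CC1`

By the drawing, Rh5-C4 and H4-O6 form, and C4-H4 breaks. What happens here is a carbon-hydrogen cleavage at rhodium in which a bound carboxylate takes the hydrogen. The whole event runs among a few named atoms, and you can follow each of them on the page. Geometries and energies were taken from a neural network potential, OrbMol v2. How do you read the drawing? Arrows mark ligand atoms that lend electrons to the metal, and neighbouring carbons with arrows are held side-on as one unit. What sits on the metal? In the starting complex Rh5 carries pentamethylcyclopentadienyl and acetate. Of the acetate, O1 is bonded to Rh5, and O6 carries no bond to the metal. Beside these, N3, a ring nitrogen of a fused heterocycle, is bonded to Rh5. That fused system bears a trifluoromethyl group and a cyclopropyl group, and a benzene ring with methoxy groups hangs on the carbon beside N3. C4 belongs to that benzene ring, between the carbon of the link and a methoxy carbon, and H4 sits on it.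

What does the drawing leave open? The drawing omits it, but at the start C4 is in contact with Rh5. What stands outside this step? Opening the carboxylate chelate comes before this step and is not in the barrier. And the charge? The complex carries a single positive charge overall, and no counterion was included.

Now the shape. Watch the metal and the carbon first, then the hydrogen between carbon and oxygen. Rh5-C4 runs from 2.66 Å through 2.21 Å at the saddle point to 2.04 Å. C4-H4 moves from 1.10 Å at the start to 1.31 Å at the saddle, and H4-O6 is 1.34 Å in the transition structure and 0.98 Å at the end. Look at how H4 passes between its partners: the angle C4-H4-O6 measures 164° in the transition state. At the saddle point the angle O1-Rh5-C4 comes to 101°, and the angle N3-Rh5-C4 moves from 76° in the transition state to 77° at the end. The other bonds at the metal adjust along the way. Rh5-O1 moves from 2.03 Å at the start to 2.10 Å at the saddle and to 2.18 Å at the end, and Rh5-N3 runs from 2.14 Å through 2.12 Å at the transition state to 2.10 Å. The final drawing gives acetic acid held through O1, with the former H4 on O6, and a finished ring through Rh5, N3 and C4.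

Where do the energies come from? OrbMol v2 imitates ωB97M-V/def2-TZVPD, and a small network trained at this level on like steps corrected the electronic energies. Zero-point energy is left out of the electronic energies, while a hydrogen moves in this step. Values are gas-phase electronic energy, measured from the starting form. The step takes a climb of 5.3 kcal/mol to the saddle point. The path was followed from one starting conformer. Counted from the start, the final form is 9.7 kcal/mol lower, which leaves a barrier that comes to 15.0 kcal/mol for the way back. The earlier and later steps of the cycle were not calculated.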